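Question: in the step `C[C:3](/[CH:8]=[N:4]/c1ccc([N+](=O)[O-])cc1)=[N+:1]=[N-:2]>>C[c:3]1[cH:8][n:4](-c2ccc([N+](=O)[O-])cc2)[n:2][n:1]1`, which bonds change between the labelled atoms, and where does its barrier stand among the steps of its class? As drawn, from left to right, this step is a ring closure of an alpha-diazoimine to a 1,2,3-triazole.

C3 carries a methyl group and is bonded to N1 of the diazo group, which ends at N2. As drawn, N1 bears a formal positive charge and N2 a formal negative charge. The other neighbour of C3 is C8, a carbon with one hydrogen. C8 is double-bonded to N4, and N4 carries a para-nitrophenyl group, whose nitro group stands opposite the ring carbon bonded to N4. The one ring of the reactant is this benzene ring. The reacting part is an open chain of five atoms, running N2, N1, C3, C8, N4, and its two ends are N2 and N4.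

One new bond forms: N4-N2 closes the chain. No bond breaks. C8-C3, a single bond in the reactant, rises to a double bond in the drawn form of the product with alternating bonds, while C3-N1 and C8-N4 drop from double to single bonds. The formal charges on N1 and N2 are gone from the product. The methyl group, the hydrogen on C8 and the para-nitrophenyl group stay on their atoms throughout the step.

The new feature of the product is a five-membered ring of two carbon atoms and three nitrogen atoms. In it, N4 bears the para-nitrophenyl group and is bonded to N2 and C8.

Barriers from the minimum at the reactant end of the path, in electronic energy, in the gas phase, on geometries optimised at B3LYP-D3(BJ)/def2-SVP. From M06-2X/def2-TZVP to ωB97M-V/def2-TZVP this step's barrier goes from 11.5 kcal/mol to 9.3 kcal/mol: by -2.2 kcal/mol. Of its class 31 steps are computed alike: for them that move has a median of -2.2 kcal/mol, and eight of ten lie between -2.3 kcal/mol and -2.2 kcal/mol: this step lies at the upper edge of that span. The barrier at M06-2X/def2-TZVP with the class's median added came within 0.1 kcal/mol of the barrier at ωB97M-V/def2-TZVP in eight of ten or more of these steps: allow for as much on a next step of the class. For this step too the sum came within the allowance: 9.3 kcal/mol, 0.0 kcal/mol from its barrier at ωB97M-V/def2-TZVP; with nothing added the two barriers lie 2.2 kcal/mol apart; this step is itself among the 31 steps counted.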